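How high is the barrier of this step, and how far does that number differ from one level of theory to another?

Good question, and we can take it slowly, beginning with the drawing itself: `C/[CH:8]=[CH:2]\[CH:9]=[CH2:6].Fc1cccc([CH:7]=[O:1])c1>>C[C@H:8]1[CH:2]=[CH:9][CH2:6][C@@H:7](c2cccc(F)c2)[O:1]1`. On the left stands an open chain of four carbons, C6, C9, C2 and C8, with double bonds at C6-C9 and C2-C8. C6 is a methylene end, and C8 carries a methyl group. In the second molecule, C7 and O1 make up an aldehyde group, and C7 sits on a benzene ring that bears a fluorine.

Now read across to the product. Two bonds form, C6-C7 and C8-O1, and a ring of six atoms closes. O1 stands in that ring between C8, with its methyl group, and C7, with its fluorinated ring. C6-C9, C2-C8 and C7-O1 each drop to a single bond, and C9-C2 rises to a double bond.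

The step drawn here, read from left to right, is a hetero-Diels-Alder reaction of a diene with a heterodienophile.

The saddle point and the minima on both sides were optimised at B3LYP-D3(BJ)/def2-SVP, and at that saddle point the reacting atoms form a ring of six atoms, in the exo shape. Every other level below is a single point on those geometries.

So, how high does the saddle point lie, and what does the whole step release or cost? Unless the sentence names something else, read every energy as electronic energy at B3LYP-D3(BJ)/def2-SVP in the gas phase and every barrier as measured from the separated molecules. The calculation gives a barrier of 24.5 kcal/mol in electronic energy above the separated molecules at B3LYP-D3(BJ)/def2-SVP in the gas phase. For the whole step, the computed figure is a -24.2 kcal/mol reaction energy in electronic energy between the separate, relaxed molecules of the two sides at B3LYP-D3(BJ)/def2-SVP in the gas phase.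

What becomes of these numbers at the single points? Let us begin with the two levels that keep the basis set of the optimisation, taking B3LYP/def2-SVP as the first.

Its single point yields a barrier of 33.9 kcal/mol in electronic energy above the separated molecules at B3LYP/def2-SVP//B3LYP-D3(BJ)/def2-SVP in the gas phase. The overall change comes to a -17.4 kcal/mol reaction energy in electronic energy between the separate, relaxed molecules of the two sides at B3LYP/def2-SVP//B3LYP-D3(BJ)/def2-SVP in the gas phase. From B3LYP-D3(BJ)/def2-SVP to B3LYP/def2-SVP//B3LYP-D3(BJ)/def2-SVP the barrier, counted from the separated molecules, rises by 9.4 kcal/mol; both barriers are in electronic energy in the gas phase.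

Next comes PBE0-D3(BJ)/def2-SVP, a different functional on that basis set. Here we find a barrier of 22.9 kcal/mol in electronic energy above the separated molecules at PBE0-D3(BJ)/def2-SVP//B3LYP-D3(BJ)/def2-SVP in the gas phase. For the overall change there is a -32.9 kcal/mol reaction energy in electronic energy between the separate, relaxed molecules of the two sides at PBE0-D3(BJ)/def2-SVP//B3LYP-D3(BJ)/def2-SVP in the gas phase. From B3LYP-D3(BJ)/def2-SVP to PBE0-D3(BJ)/def2-SVP//B3LYP-D3(BJ)/def2-SVP the barrier, counted from the separated molecules, falls by 1.6 kcal/mol; both barriers are in electronic energy in the gas phase.

One level remains, and its basis set differs as well. What does it say of this saddle point? The single point arrives at a barrier of 29.9 kcal/mol in electronic energy above the separated molecules at M06-2X/def2-TZVP//B3LYP-D3(BJ)/def2-SVP in the gas phase. The step as a whole stands at a -27.0 kcal/mol reaction energy in electronic energy between the separate, relaxed molecules of the two sides at M06-2X/def2-TZVP//B3LYP-D3(BJ)/def2-SVP in the gas phase. From B3LYP-D3(BJ)/def2-SVP to M06-2X/def2-TZVP//B3LYP-D3(BJ)/def2-SVP the barrier, counted from the separated molecules, rises by 5.4 kcal/mol; both barriers are in electronic energy in the gas phase.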